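The problem as set: `C[C:8](C)=[CH2:5].C=C(C)[CH2:1][NH2:6]>>[H]/[N:6]=[CH:1]/C(=C)C.C[CH:8](C)[CH3:5]`. How high is the barrier, and how long are the four forming and breaking bonds at the transition state? I want the answer in the following convention. The saddle point and the energies are the RGD1 data set's: electronic energies at B3LYP-D3/TZVP in the gas phase, each side as the set optimised it, each molecule on its own. The set assigned the saddle point to this reaction with a trained classifier and reports no path followed from it at a DFT level. Bond orders (Wiberg, IAO basis) and IAO charges are ours, at B3LYP-D3(BJ)/def2-SVP on the set's geometries.

I read the structures. The amine `C=C(C)[CH2:1][NH2:6]` carries H1 on C1 and H6 on N6. The alkene `[CH2:5]=[C:8](C)C` has its double bond between C8 and C5. In the products C8-H1 forms and C5-H6 forms. H1-C1 breaks and H6-N6 breaks. C1-N6 rises to a double bond, and C8-C5 drops to a single bond. The reacting atoms form a ring of six atoms at the transition state. I commit to that and go on.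

How high should the barrier be? The forecaster reasoned that two strong bonds to hydrogen must stretch while the alkene offers no help. It thought the bond from C1 to H1 is weakened by its allylic place next to nitrogen, which should ease the climb somewhat. The forecaster argued that delivery of H1 to the substituted carbon C8 should count against this. A high barrier was expected.

Where should the hydrogens sit? The forecaster pictured H1 roughly in the middle between its two carbons, and it thought the weak bond should push this transfer forward. The forecaster judged the bond from N6 to H6 to be the stronger one, so the new bond at C5 was expected to be the longer of the two.

Now the energies. The climb comes out as a barrier of 37.3 kcal/mol above the separate reactants. On that height: the blind forecast of 47.0 kcal/mol for the barrier came out 9.7 kcal/mol too high. The calculation finds a reaction energy of -8.4 kcal/mol. For the way back I note a reverse barrier above the separate products that comes to 45.7 kcal/mol.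

Next the geometry. The optimised saddle point has lengths of 1.27 Å for C8-H1 and 1.58 Å for C5-H6 and 1.52 Å for H1-C1 and 1.15 Å for H6-N6 at the transition state. The forecast of 1.40 Å for C8-H1 came out 0.13 Å too long, which counts as a hit. For the bond at the terminal carbon, the forecast of 1.50 Å for C5-H6 came out 0.08 Å too short, which counts as a hit.

How far has each new bond come? C8-H1 has made 61% of its change in bond order, and C5-H6 has made 30% of its change in bond order. As for the breaking bonds, the bond order of H6-N6 at the transition state, 0.63, is larger than that of H1-C1, 0.34.

In short: a barrier of 37.3 kcal/mol above the separate reactants at B3LYP-D3/TZVP; C8-H1 at 1.27 Å and C5-H6 at 1.58 Å and H1-C1 at 1.52 Å and H6-N6 at 1.15 Å at the transition state.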